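`[NH:3]=[CH2:2].O[NH:8][CH:6]1C[CH2:4]1`

At the saddle point the reacting atoms form a ring of six atoms: C2, N3, H8, N8, C6 and C4. The reaction as drawn is `[NH:3]=[CH2:2].O[NH:8][CH:6]1C[CH2:4]1>>O/[N:8]=[CH:6]\C[CH2:4][CH2:2][NH2:3]`. What changes in this step is this: a carbon-carbon bond forms, a hydrogen-nitrogen bond forms, a carbon-carbon bond breaks, a hydrogen-nitrogen bond breaks, a carbon-nitrogen single bond becomes a double bond and a carbon-nitrogen double bond becomes a single bond; the class of this step holds steps that start from two molecules, taken from a public data set and computed anew, that share one pattern of such changes with it. Of a structure only the changing bonds, and which of them have an atom in common, decide on membership; 10 non-hydrogen atoms is the largest member's size. One molecule is methanimine: C2 carries two hydrogens and a double bond to N3, and N3 carries one hydrogen. The other is a cyclopropane with a hydroxylamine nitrogen on it. Its three ring carbons are C6, C4 and one unlabelled methylene carbon. C6 carries one hydrogen and N8, C4 is a methylene carbon, and N8 carries H8 and a hydroxyl group. C2-C4 forms, joining the methylene carbon of the ring to the carbon of the imine. C4-C6 breaks, and the three-membered ring opens. H8 changes nitrogens: N8-H8 breaks and N3-H8 forms. C2-N3 drops to a single bond, and C6-N8 rises to a double bond. New in the product is an open chain of four carbons, with an oxime at C6, which now bears one hydrogen, and an amino group at N3, which now bears two hydrogens. B3LYP-D3(BJ)/def2-SVP, gas phase, for energies, geometries and harmonic frequencies alike; in this class two molecules meet at the saddle point, and both barriers count from the separated molecules. Vibrations keep half a quantum each even at absolute zero: the zero-point energy; its change on the way to the saddle point goes into the barrier. This step's barrier is 27.5 kcal/mol in electronic energy and 25.9 kcal/mol with zero-point energy: a correction of -1.6 kcal/mol. 91 of this class's steps give a median correction of -1.6 kcal/mol; their middle four fifths span -3.0 kcal/mol to -0.1 kcal/mol; the step told here lies inside that range. On a further step of the class take 1.6 kcal/mol off the electronic barrier and keep a margin of 1.5 kcal/mol: that held in at least four of five counted steps. Checked on this step itself: 25.9 kcal/mol from the rule, 25.9 kcal/mol from the calculation, a distance of 0.0 kcal/mol, inside the margin. On the same geometries the more reliable ωB97M-V/def2-TZVP gives this step an electronic barrier of 38.8 kcal/mol.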